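Start with what sits on and next to the reacting atoms, and read it off the drawing: `F[C:7]([CH:3]=[CH2:8])=[CH2:9].c1ccc([C:4](c2ccccc2)=[S:6])cc1>>F[C:7]1=[CH:3][CH2:8][S:6][C:4](c2ccccc2)(c2ccccc2)[CH2:9]1`. The step drawn here, read from left to right, is a hetero-Diels-Alder reaction of a diene with a thiocarbonyl compound.

The left-hand molecule is the diene, a chain of four carbons, C9, C7, C3 and C8, with the double bonds C9-C7 and C3-C8 joined by the single bond C7-C3. What do its two ends carry? C9 and C8 are both methylene ends, bearing hydrogens and no other group. The fluorine sits on C7, an inner carbon next to C9, and the other inner carbon, C3, bears one hydrogen. Now the right-hand molecule, the thiocarbonyl compound. Its carbon, C4, carries two phenyl groups, and its sulfur, S6, is double-bonded to C4 and carries nothing further.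

Which bonds change? Two bonds form: C9-C4 joins one methylene end of the diene to the carbon with the phenyl groups, and C8-S6 joins the other methylene end to the sulfur. C4-S6 drops to a single bond. C9-C7 and C3-C8 each drop to a single bond, and C7-C3 rises to a double bond.

What is new in the product? A six-membered ring of five carbons and one sulfur. C4 now bears two phenyl groups, S6 and C9, and S6 is a ring sulfur bonded to C4 and C8.

In the steps of this class two molecules meet at the saddle point; either barrier is a height above the separated molecules; energies, harmonic frequencies and geometries are from B3LYP-D3(BJ)/def2-SVP, gas phase. Vibrations keep half a quantum each even at absolute zero: the zero-point energy; its change on the way to the saddle point goes into the barrier. With zero-point energy the barrier of this step reads 9.7 kcal/mol, in electronic energy 8.8 kcal/mol: they differ by the correction, +0.9 kcal/mol. Counted over 148 of the class's steps, the correction has a median of +1.4 kcal/mol; the middle four fifths reach from +0.9 kcal/mol to +1.8 kcal/mol; the step told here lies at the lower end of that range. On a further step of the class add 1.4 kcal/mol to the electronic barrier and keep a margin of 0.5 kcal/mol: that held in at least four of five counted steps. On this step the rule predicts 10.2 kcal/mol, the calculation finds 9.7 kcal/mol, 0.5 kcal/mol away, inside the margin.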